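Which bonds have to be made and broken in `Fc1ccc([C:4]#[CH:1])cc1.C[S:3][OH:9]>>C[S@:3](/[CH:1]=[CH:4]/c1ccc(F)cc1)=[O:9]`? Read the labels with me. Two bonds form, C4-H9 and C1-S3, and one breaks, O9-H9. So the hydrogen H9 leaves oxygen O9 and ends up on C4, the alkyne carbon that carries the fluorophenyl ring. Sulfur S3, which keeps its methyl group, attaches to the terminal carbon C1. What about O9? You still find it attached to S3 in the product. As drawn, from left to right, this step is a syn addition of a sulfenic acid to an alkyne over five centres, giving the vinyl sulfoxide.

Where does a barrier for this step come from? It comes from a saddle point, and you need to know where that structure was found. The saddle point and the minima on both sides were optimised at B3LYP-D3(BJ)/def2-SVP in the gas phase. Every other level you meet in this case is a single point on those geometries. Three questions are open for you now. How high is the barrier at each level? How far apart do the levels put it? And what is the reaction energy at each of them? One convention comes first: energies are given in electronic energy at B3LYP-D3(BJ)/def2-SVP in the gas phase and a barrier is counted from the separated molecules, unless something else is named.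

Start with the shifts. What happens on the same basis set? With B3LYP-D3(BJ)/def2-SVP as the reference, PBE0-D3(BJ)/def2-SVP//B3LYP-D3(BJ)/def2-SVP gives a barrier, counted from the separated molecules, that is 2.9 kcal/mol lower, in electronic energy in the gas phase. What about a level on a different basis set? With B3LYP-D3(BJ)/def2-SVP as the reference, M06-2X/6-31G(d)//B3LYP-D3(BJ)/def2-SVP gives a barrier, counted from the separated molecules, that is 5.2 kcal/mol higher, in electronic energy in the gas phase. And the third level, on a different basis set again? With B3LYP-D3(BJ)/def2-SVP as the reference, ωB97X-D/6-311+G(d,p)//B3LYP-D3(BJ)/def2-SVP gives a barrier, counted from the separated molecules, that is 8.2 kcal/mol higher, in electronic energy in the gas phase.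

Now the barriers themselves, so that you can read each one beside its shift. Your reference value is a 9.3 kcal/mol barrier in electronic energy above the separated molecules at B3LYP-D3(BJ)/def2-SVP in the gas phase. The first single point gives a 6.4 kcal/mol barrier in electronic energy above the separated molecules at PBE0-D3(BJ)/def2-SVP//B3LYP-D3(BJ)/def2-SVP in the gas phase. Next comes a 14.5 kcal/mol barrier in electronic energy above the separated molecules at M06-2X/6-31G(d)//B3LYP-D3(BJ)/def2-SVP in the gas phase. The third single point brings a 17.5 kcal/mol barrier in electronic energy above the separated molecules at ωB97X-D/6-311+G(d,p)//B3LYP-D3(BJ)/def2-SVP in the gas phase.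

Where does the vinyl sulfoxide lie relative to the two starting molecules? Keep the levels in the same order as you go through the answer. For the reference, the calculation has a reaction energy of -26.3 kcal/mol in electronic energy between the separate, relaxed molecules of the two sides at B3LYP-D3(BJ)/def2-SVP in the gas phase. The first single point yields a reaction energy of -30.9 kcal/mol in electronic energy between the separate, relaxed molecules of the two sides at PBE0-D3(BJ)/def2-SVP//B3LYP-D3(BJ)/def2-SVP in the gas phase. Next in line stands a reaction energy of -26.0 kcal/mol in electronic energy between the separate, relaxed molecules of the two sides at M06-2X/6-31G(d)//B3LYP-D3(BJ)/def2-SVP in the gas phase. The third single point closes the series with a reaction energy of -23.7 kcal/mol in electronic energy between the separate, relaxed molecules of the two sides at ωB97X-D/6-311+G(d,p)//B3LYP-D3(BJ)/def2-SVP in the gas phase. Outside that comparison, for steps of this kind the more reliable ωB97M-V/def2-TZVP puts the reaction energy about 7 kcal/mol lower than ωB97X-D/6-311+G(d,p) does, which would make it about -31 kcal/mol for this step. ωB97M-V/def2-TZVP also gives this step a barrier of 14.7 kcal/mol.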